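The bonds to make and break can be read by their labels from this reaction: `C[C@H](CO[CH3:3])[CH:1]=[O:8]>>C[C@@H]1CO[CH2:3][C@@H:1]1[OH:8]`. Steps of two public data sets, computed anew, with the same pattern of forming, breaking and order-changing bonds between the same elements make up its class. You have to make C3-C1 and O8-H3, and you have to break C3-H3. What are you looking at on the left? It is one molecule, `[CH3:3]OC[C@@H](C)[CH:1]=[O:8]`, an aldehyde that also carries a methyl ether at the end of its chain. Start at the carbonyl group: C1 bears one hydrogen and is double-bonded to O8. On its other side, C1 is joined to a carbon that bears a hydrogen and a methyl group, and that carbon is a stereocentre as drawn. From there a methylene group leads to the ether oxygen, and the ether oxygen carries C3, a methyl carbon with three hydrogens. One of those hydrogens is H3. Where does H3 go? It leaves C3 and ends up on O8: C3-H3 breaks and O8-H3 forms. What becomes of C3? It bonds to the carbonyl carbon: C3-C1 forms. And the carbonyl group? C1-O8 drops to a single bond. What do the reacting atoms look like at the saddle point? C3, C1, O8 and H3 form a ring of four atoms there. Now look at the right, `C[C@@H]1CO[CH2:3][C@@H:1]1[OH:8]`: a new saturated ring of five atoms, four carbons and one oxygen. In it, C3 is a methylene group between the ether oxygen and C1, and C1 bears one hydrogen and the new hydroxyl group, which makes it a stereocentre as drawn. The geometries come from B3LYP-D3(BJ)/def2-SVP; the barriers, electronic energies in the gas phase, count from the minimum at the reactant end of the path. This step's barrier reads 76.6 kcal/mol at M06-2X/def2-TZVP and 76.5 kcal/mol at ωB97M-V/def2-TZVP, a move by -0.1 kcal/mol. Eight of ten of the 95 steps of its class computed alike show a move between -1.8 kcal/mol and +0.6 kcal/mol, with a median of -0.4 kcal/mol: this step lies inside that span. Between M06-2X/def2-TZVP and ωB97M-V/def2-TZVP the class's median move is small, -0.4 kcal/mol: on a next step of this class computed alike it is the allowance that counts: 1.4 kcal/mol around the barrier at M06-2X/def2-TZVP with the median added, as in eight of ten or more of these steps. On this step itself 76.6 kcal/mol with the median added gives 76.2 kcal/mol, 0.3 kcal/mol from the 76.5 kcal/mol at ωB97M-V/def2-TZVP: within that allowance; with nothing added the two barriers lie 0.1 kcal/mol apart; this step is one of the 95 steps counted.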